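In `CO[C:1]1=[C:5](C(F)(F)F)[CH2:9][S:4](=O)(=O)[CH2:2]1>>CO[C:1]([C:5](C(F)(F)F)=[CH2:9])=[CH2:2].O=[S:4]=O`, two bonds have to break, C9-S4 and C2-S4, and no bond has to be made between atoms that were unconnected. What has to be made among the carbons is double bonds from single ones: C9-C5 rises to a double bond and C1-C2 rises to a double bond, while C5-C1 drops to a single bond. The reactant `CO[C:1]1=[C:5](C(F)(F)F)[CH2:9][S:4](=O)(=O)[CH2:2]1` is a five-membered ring of four carbons and one sulfur. Going round it, S4 is joined to C9, C9 to C5, C5 to C1, C1 to C2, and C2 back to S4. S4 also carries two oxygens, each drawn with a double bond, so the sulfur has four bonded neighbours in the reactant. C9 and C2 are methylene carbons, and each has S4 as a neighbour. C1 and C5 are the ring atoms with no bond to S4, and the drawn ring double bond joins them. C1 bears the methoxy group and C5 the trifluoromethyl group. C2 stands next to C1, the methoxy carbon, and C9 next to C5, the trifluoromethyl carbon. Neither group has a bond that changes: the methoxy group stays on C1 and the trifluoromethyl group stays on C5. Once both bonds from carbon to S4 are broken, the sulfur leaves with its two oxygens as sulfur dioxide, `O=S=O`. The four carbons stay linked in the chain C2, C1, C5, C9, which is the open diene `[CH2:2]=[C:1](OC)[C:5](=[CH2:9])C(F)(F)F`. In that diene C2 and C9 are the methylene ends, and C1 and C5 are the inner carbons, joined by a single bond. One ring has thus given two molecules.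

Each number in a solvent rests on single points at the gas-phase geometries, in electronic energy at B3LYP-D3(BJ)/def2-SVP, and is set against the gas phase; the barrier is counted from the minimum at the reactant end of the path; up to 0.5 kcal/mol counts as about the same. For this extrusion of sulfur dioxide, the calculation gives a barrier of 17.8 kcal/mol in the gas phase. With the conductor-like model, acetonitrile raises the barrier by 0.7 kcal/mol; toluene raises it by 0.5 kcal/mol: the second counts as about the same as in the gas phase. With SMD, acetonitrile raises the barrier by 1.0 kcal/mol; toluene raises it by 0.7 kcal/mol. Which of the two continuum models is used, the conductor-like one or SMD, moves the barrier by no more than 0.5 kcal/mol for either solvent. By charge is meant the IAO charge. The labelled atoms are the ring carbons C1, C2, C5 and C9 and the sulfur S4, and at them C9-S4 and C2-S4 break, C9-C5 rises to a double bond, C1-C2 rises to a double bond, and C5-C1 drops to a single bond. Signs aside, the labelled atoms bear 0.57 e less charge at the transition state than at the reactant end of the path. Take 100 steps computed alike whose labelled atoms bear over 0.10 e less charge, signs aside, at the transition state: acetonitrile in the conductor-like model lowers the barrier in 31 of them, leaves it about the same in 35 and raises it in 34; this step is among the 34 with the higher barrier; in SMD acetonitrile raises this step's barrier. On the same geometries the more reliable ωB97M-V/def2-TZVP gives this step a gas-phase barrier of 31.4 kcal/mol.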